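Start with the board, and with what sits on the reacting atoms in `CC/[N:2]=[CH:3]/[CH:9]=[C:5](/C)[O:8][SiH:7](C)C>>CC[N:2](/[CH:3]=[CH:9]\[C:5](C)=[O:8])[SiH:7](C)C`. What do you see? N2 carries an ethyl group and C3 and C9 each carry one hydrogen. C5 bears a methyl group, and O8 links C5 to Si7, which holds two methyl groups and a hydrogen.

The step drawn here, read from left to right, is a 1,5-shift of a silyl group from oxygen to nitrogen.

Which bonds change? You can read that off the drawing. N2-Si7 forms and O8-Si7 breaks. C3-C9 rises to a double bond, and C5-O8 rises to a double bond. N2-C3 drops to a single bond, and C9-C5 drops to a single bond.

What would you predict from the structures alone? The forecaster reasoned that the silicon-oxygen bond was stronger than the silicon-nitrogen bond. It expected the new carbonyl and the conjugation of the nitrogen lone pair to pay back part of that cost. The forecaster concluded that the silicon loss would outweigh these gains, so the step should be uphill. The forecaster pictured silicon bridging nitrogen and oxygen on the way across. It thought the reactant would have to bring N2 near Si7 at some cost. It expected the height of the barrier to come from that bridge.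

Now we need a convention: energies are given in electronic energy at ωB97M-V/def2-TZVP//B3LYP-D3(BJ)/def2-SVP in the gas phase, unless something else is named, and a barrier is counted from the reactant at its lowest located minimum. How high is the climb, then? The calculation gives a 2.5 kcal/mol barrier in electronic energy above the reactant at its lowest located minimum at ωB97M-V/def2-TZVP//B3LYP-D3(BJ)/def2-SVP in the gas phase. The blind forecast of 29.0 kcal/mol for the barrier in electronic energy above the reactant at its lowest located minimum at ωB97M-V/def2-TZVP//B3LYP-D3(BJ)/def2-SVP in the gas phase lies 26.5 kcal/mol over the calculated value.

Now go through the kinds of energy, one at a time. Zero-point energy brings you to a 2.9 kcal/mol barrier in electronic energy with zero-point energy above the reactant at its lowest located minimum at ωB97M-V/def2-TZVP//B3LYP-D3(BJ)/def2-SVP in the gas phase. For the next kind you have a 2.2 kcal/mol barrier in enthalpy above the reactant at its lowest located minimum at ωB97M-V/def2-TZVP//B3LYP-D3(BJ)/def2-SVP in the gas phase.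

What is the free energy of activation? It is the gap between the saddle point and the reactant that enters the rate of the step.

Here you find a 4.2 kcal/mol barrier in free energy (harmonic, 1 atm) above the reactant at its lowest located minimum at ωB97M-V/def2-TZVP//B3LYP-D3(BJ)/def2-SVP in the gas phase. Going from electronic energy to free energy (harmonic, 1 atm) at B3LYP-D3(BJ)/def2-SVP in the gas phase raises the barrier, counted from the reactant at its lowest located minimum, by 1.7 kcal/mol. Switch the standard state and you have a 4.2 kcal/mol barrier in free energy (harmonic, 1 M) above the reactant at its lowest located minimum at ωB97M-V/def2-TZVP//B3LYP-D3(BJ)/def2-SVP in the gas phase. Treat the low modes separately and you arrive at a 3.8 kcal/mol barrier in free energy (low modes after Grimme, 1 atm) above the reactant at its lowest located minimum at ωB97M-V/def2-TZVP//B3LYP-D3(BJ)/def2-SVP in the gas phase. The last variant on the list is a 3.8 kcal/mol barrier in free energy (low modes after Grimme, 1 M) above the reactant at its lowest located minimum at ωB97M-V/def2-TZVP//B3LYP-D3(BJ)/def2-SVP in the gas phase.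

From where do you count? Take the other zero on offer and you find a 2.5 kcal/mol barrier in electronic energy above the minimum at the reactant end of the path at ωB97M-V/def2-TZVP//B3LYP-D3(BJ)/def2-SVP in the gas phase.

Where does the step lead? The path ends with a -1.4 kcal/mol reaction energy in electronic energy between the minima at the two ends of the path at ωB97M-V/def2-TZVP//B3LYP-D3(BJ)/def2-SVP in the gas phase. The two sides show a -1.4 kcal/mol reaction energy in electronic energy between the separate, relaxed molecules of the two sides at ωB97M-V/def2-TZVP//B3LYP-D3(BJ)/def2-SVP in the gas phase. The geometry method has a -2.1 kcal/mol reaction energy in electronic energy between the minima at the two ends of the path at B3LYP-D3(BJ)/def2-SVP in the gas phase. On the energy of the step, the blind forecast of 9.0 kcal/mol for the reaction energy in electronic energy between the separate, relaxed molecules of the two sides at ωB97M-V/def2-TZVP//B3LYP-D3(BJ)/def2-SVP in the gas phase lies 10.4 kcal/mol over the calculated value.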